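`C[S@@:7]([CH2:4][C:5](C(=O)C(F)(F)F)=[CH2:1])=[O:3]`

The ring of atoms in which the bonds change runs S7, C4, C5, C1, O3 and back to S7, five atoms at the saddle point of this step: `C[S@@:7]([CH2:4][C:5](C(=O)C(F)(F)F)=[CH2:1])=[O:3]>>C[S:7][O:3][CH2:1][C:5](C(=O)C(F)(F)F)=[CH2:4]`. As drawn, from left to right, this step is a [2,3]-sigmatropic rearrangement of an allylic sulfoxide or selenoxide (the Mislow-Evans type). The reactant is a sulfoxide. S7 is drawn with a defined configuration and bears a methyl group, a double bond to O3 and the methylene carbon C4. C4 is joined to C5, one carbon of the alkene, and the other alkene carbon is the terminal methylene C1. C5 also carries a ketone carbonyl, whose carbon bears a trifluoromethyl group. O3 and C1 share no bond in the reactant. In the step, C1-O3 forms and C4-S7 breaks. C5-C4 rises to a double bond, and C1-C5 and S7-O3 each drops to a single bond. What is new in the product is the chain of sulfur, oxygen and carbon: S7 bears the methyl group and O3, C1 is a methylene bound to oxygen, and C4 is the terminal methylene of the alkene. The two barriers told here count from the reactant at its lowest located minimum; in this class one molecule passes through the saddle point; all at B3LYP-D3(BJ)/def2-SVP in the gas phase, the geometries and harmonic frequencies too. The zero-point energy is the vibrational energy left at absolute zero; the saddle point's share less the starting point's is added to the electronic barrier. This step's barrier is 11.2 kcal/mol in electronic energy and 10.5 kcal/mol with zero-point energy: a correction of -0.7 kcal/mol. 115 of this class's steps give a median correction of -0.7 kcal/mol; their middle four fifths span -1.0 kcal/mol to -0.5 kcal/mol; the step told here lies inside that range. A margin of 0.3 kcal/mol around the electronic barrier less 0.7 kcal/mol took in at least four in five of these steps: keep it for a further step. Here: 11.2 kcal/mol less 0.7 kcal/mol leaves 10.5 kcal/mol, against 10.5 kcal/mol computed: 0.0 kcal/mol apart, inside the margin. B3LYP-D3(BJ)/def2-SVP puts this step's electronic barrier too low: on the same geometries ωB97M-V/def2-TZVP gives 19.8 kcal/mol.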